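I look at the drawing: `N(C[CH:2]=[CH2:9])(c1c(F)ccc(Cc2n[nH]c(c3CCCNc23)=O)[c:6]1)C(=O)CCCC(C)=O>>C1Cc2c([nH]nc(c2NC1)Cc1[c:6]2c(N(C(=O)CCCC(=O)C)C[CH:2][CH2:9]2)c(cc1)F)=O`. C6 is a ring carbon with an open valence. One neighbour of C6 bears the amide nitrogen. The other neighbour bears a methylene linked to the fused ring system. The nitrogen-bearing carbon has a fluorine-bearing carbon on its other side. The amide nitrogen also carries the allyl group. C2 is the inner alkene carbon and C9 is the terminal one. The acyl chain on the amide ends in a ketone.

What has to change? One bond has to form: C9-C6. C9-C2 turns into a single bond. In the product the open valence sits on C2.

What happens here is a closure of a six-membered ring by an aryl radical at an allyl group.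

What would one expect from the structures? The forecaster reasoned that the aryl radical should be very reactive. It expected a strongly exothermic addition and an early transition state with a long forming bond. The forecaster argued that the short tether should make it harder to bring C9 over the radical orbital. It thought the tertiary amide and the allyl rotamer should add some cost too.

Now I go to the transition state. The computation yields C9-C6 of length 2.36 Å in the transition state. On that distance: the forecast of 2.30 Å for C9-C6 is 0.06 Å shorter than the calculated value. I check the alkene bond in three pictures: C9-C2 at 1.32 Å at the path's start, C9-C2 at 1.35 Å in the transition structure, and C9-C2 at 1.49 Å at the product end. For the new bond I get C9-C6 at 1.51 Å at the path's end.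

Now the energy. Behind geometries and energies stands a neural network potential, OrbMol v2. The scale is gas-phase electronic energy, from the minimum at the start of the path. How high is the climb? I get a 3.5 kcal/mol barrier. For the height: the blind guess of 8.0 kcal/mol for the barrier lies 4.5 kcal/mol over the calculated value. Where does the step land? I read a -38.0 kcal/mol reaction energy, between the path's two minima. The path started from a single starting conformer. The potential was built to copy ωB97M-V/def2-TZVPD.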